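Let us begin with what hangs on the reacting atoms in `N#C/[CH:7]=[CH:6]/[CH:2]=[CH2:1].CC[C:8]#[C:4]C(=O)OC>>CC[C:8]1=[C:4](C(=O)OC)[CH2:1][CH:2]=[CH:6][C@H:7]1C#N`. On the open chain, C7 carries the cyano group, while C1 at the far end is a bare methylene end. On the alkyne, C4 carries the methyl ester and C8 carries the ethyl group. Reading across the arrow, C1 joins C4 and C7 joins C8, so a ring of six carbons closes. Two bonds form, C1-C4 and C7-C8. C2-C6 rises to a double bond, and C1-C2 and C6-C7 each drop to a single bond. C4-C8 is drawn triple on the left and double on the right. In the product the cyano group on C7 and the ethyl group on C8 stand on neighbouring ring carbons, with the ester on C4 next along.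

As drawn, from left to right, this step is a Diels-Alder reaction with an alkyne as the dienophile.

Turning an acyl group about its bond to the alkyne carbon can give more than one saddle point, and only one of them is given here, so its barrier is not shown to be the lowest; in a check of twelve reactions of ester and ketone alkynes (b3lyp-d3bj with def2-svp, three starts each, one group turned) two or three were found, the next about as high as the lowest on ten.

Let us hear how a forecaster read these structures with no calculation in hand. The forecaster reasoned that the cyano group would make the chain a poorer electron donor. It thought that the ester would activate the alkyne. It also thought that the ethyl group would push electrons back and get in the way. The forecaster concluded that both partners would lean electron-poor, and it expected a mediocre orbital match. It assumed that an alkyne would react a little less readily than an alkene. It reasoned that the two larger substituents on adjacent carbons would add a further cost. For the far side of the arrow, the forecaster judged that trading two pi bonds for two new bonds would be strongly favourable. It expected more energy to be released than with an alkene partner.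

Now we want a number for the climb. Unless the sentence names something else, read every energy as electronic energy at ωB97M-V/def2-TZVP on geometries from B3LYP-D3(BJ)/def2-SVP in the gas phase and every barrier as measured from the separated molecules.

The calculation gives a barrier that comes to 20.1 kcal/mol above the separated molecules, in electronic energy at ωB97M-V/def2-TZVP//B3LYP-D3(BJ)/def2-SVP in the gas phase. The blind forecast of 26.0 kcal/mol for the barrier in electronic energy above the separated molecules at ωB97M-V/def2-TZVP//B3LYP-D3(BJ)/def2-SVP in the gas phase turned out 5.9 kcal/mol too high.

From where do we count, though? Two starts offer themselves: the separated molecules, and the complex of the two partners at the reactant end of the path. Counted from that complex, we have a barrier that comes to 23.4 kcal/mol above the complex of the two partners, in electronic energy at ωB97M-V/def2-TZVP//B3LYP-D3(BJ)/def2-SVP in the gas phase. For the method that built the geometries, counted from the complex of the two partners the barrier in electronic energy at B3LYP-D3(BJ)/def2-SVP in the gas phase is 5.9 kcal/mol higher than counted from the separated molecules. The depth of the complex is no sharp number here: in a double-zeta basis close partners borrow each other's basis functions, and that lowers both the complex and the transition state by a few kcal/mol against the separated molecules.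

Now we keep the structures fixed and change only the method. Level after level on the same structures (the saddle point and the minima on both sides, from B3LYP-D3(BJ)/def2-SVP), the barrier in electronic energy above the separated molecules in the gas phase reads 14.3 kcal/mol at B3LYP-D3(BJ)/def2-SVP, 13.1 kcal/mol at PBE0-D3(BJ)/def2-SVP, 15.6 kcal/mol at PBE0-D3(BJ)/def2-TZVP, 20.4 kcal/mol at ωB97X-D/6-311+G(d,p) and 20.1 kcal/mol at ωB97M-V/def2-TZVP.

Let us write the shifts up one at a time. With B3LYP-D3(BJ)/def2-SVP as the reference, PBE0-D3(BJ)/def2-SVP//B3LYP-D3(BJ)/def2-SVP gives a barrier, counted from the separated molecules, that is 1.2 kcal/mol lower, in electronic energy in the gas phase. Next on the board, with B3LYP-D3(BJ)/def2-SVP as the reference, PBE0-D3(BJ)/def2-TZVP//B3LYP-D3(BJ)/def2-SVP gives a barrier, counted from the separated molecules, that is 1.3 kcal/mol higher, in electronic energy in the gas phase. The last entry in the column is this: with B3LYP-D3(BJ)/def2-SVP as the reference, ωB97X-D/6-311+G(d,p)//B3LYP-D3(BJ)/def2-SVP gives a barrier, counted from the separated molecules, that is 6.1 kcal/mol higher, in electronic energy in the gas phase.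

Where does the step lead?

The step has a reaction energy of -57.3 kcal/mol between the minima at the two ends of the path, in electronic energy at ωB97M-V/def2-TZVP//B3LYP-D3(BJ)/def2-SVP in the gas phase.

We also have a reaction energy of -54.8 kcal/mol between the minima at the two ends of the path, in electronic energy at B3LYP-D3(BJ)/def2-SVP in the gas phase.

We then have a reaction energy of -60.6 kcal/mol between the separate, relaxed molecules of the two sides, in electronic energy at ωB97M-V/def2-TZVP//B3LYP-D3(BJ)/def2-SVP in the gas phase.

The blind forecast of -45.0 kcal/mol for the reaction energy in electronic energy between the separate, relaxed molecules of the two sides at ωB97M-V/def2-TZVP//B3LYP-D3(BJ)/def2-SVP in the gas phase turned out 15.6 kcal/mol too high.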